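`[CH2:6]=[S+:4][O-:3].c1ccc([C:9]#[CH:2])nc1>>c1ccc([C:9]2=[CH:2][CH2:6][S:4][O:3]2)nc1`

`[CH2:6]=[S+:4][O-:3].FC(F)(F)[C:9]#[CH:2]>>FC(F)(F)[C:9]1=[CH:2][CH2:6][S:4][O:3]1`

Each of the two reactions drawn here, read from left to right, is a 1,3-dipolar cycloaddition of a sulfine (a thiocarbonyl oxide) to an alkyne.

The two reactions differ in one group, the one on C9: the 2-pyridyl member has a pyridine ring there, bound through the ring carbon next to the ring nitrogen, and the trifluoromethyl member has a carbon bearing three fluorine atoms. The sulfine is the same molecule in both members: the methylene carbon C6 is doubly bonded to S4, which carries a formal positive charge, and S4 is bonded to O3, which carries a formal negative charge. The partner is a terminal alkyne with the triple bond C2-C9, where C2 bears hydrogen and C9 bears the varied group. Two bonds form, C6-C2 and O3-C9, and no bond breaks outright. C6-S4 drops to a single bond, and C2-C9 drops to a double bond. The varied group sits directly on a reacting atom: C9 is the atom that takes up the new bond to O3, and the group stays attached to it. Each product is a neutral ring of five atoms, running C9, C2, C6, S4, O3 and back to C9, with the varied group outside the ring on C9.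

Two barriers that lie 1.0 kcal/mol or less apart count as too close to call; all barriers here are electronic energies in the gas phase; each structure is the one optimised at B3LYP-D3(BJ)/def2-SVP, whatever the level of its energy; the zero of both barriers is the separated molecules.

The barriers at B3LYP-D3(BJ)/def2-SVP are 9.5 kcal/mol for the 2-pyridyl member and 10.3 kcal/mol for the trifluoromethyl member; the gap, 0.8 kcal/mol, is too close to call.

The 2-pyridyl member comes to a barrier of 15.2 kcal/mol at B3LYP-D3(BJ)/def2-TZVP, the trifluoromethyl member to one of 17.5 kcal/mol: the two lie 2.3 kcal/mol apart, and the 2-pyridyl member has the lower barrier.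

Between B3LYP-D3(BJ)/def2-SVP and B3LYP-D3(BJ)/def2-TZVP the two barriers move by +5.7 kcal/mol (the 2-pyridyl member) and +7.2 kcal/mol (the trifluoromethyl member); taken as the trifluoromethyl member's barrier less the 2-pyridyl member's, the gap is +0.8 kcal/mol at B3LYP-D3(BJ)/def2-SVP and +2.3 kcal/mol at B3LYP-D3(BJ)/def2-TZVP, a move of 1.5 kcal/mol.

Among 562 counted pairs that 457 reactions of the class form, 8.1 kcal/mol is the median size of a barrier's move and 0.6 kcal/mol that of a gap's; eight of ten gaps move by 1.0 kcal/mol or less; among the 276 pairs with a called gap at B3LYP-D3(BJ)/def2-SVP the order is the same at B3LYP-D3(BJ)/def2-TZVP for 217, the other way round for none and too close to call for 59; this pair is among those counted.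

Should a further pair of this class come up, the estimate of the gap at B3LYP-D3(BJ)/def2-TZVP is the gap at B3LYP-D3(BJ)/def2-SVP, to within 1.0 kcal/mol in eight cases of ten; a single barrier is another matter: its median move, 8.1 kcal/mol, is at least twice the gap's, 0.6 kcal/mol; these numbers leave aside how near either level comes to the truth.

This pair's own move of the gap, 1.5 kcal/mol, lies beyond the 1.0 kcal/mol that covers eight cases of ten; at B3LYP-D3(BJ)/def2-SVP the two are too close to call; at B3LYP-D3(BJ)/def2-TZVP the 2-pyridyl member has the lower barrier.

How often such an estimate holds was counted on some computed cases of the class; for further cases it may hold less often.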